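`C=C[N:5]=[N+:4]=[N-:1].c1ccc(C[C:6]#[CH:2])nc1>>C=C[n:5]1[n:4][n:1][cH:2][c:6]1Cc1ccccn1`

`C=C[N:5]=[N+:4]=[N-:1].FC(F)(F)C[C:6]#[CH:2]>>C=C[n:5]1[n:4][n:1][cH:2][c:6]1CC(F)(F)F`

Each of the two reactions drawn here, read from left to right, is a 1,3-dipolar cycloaddition of an azide to an alkyne.

The single change between the two structures lies in the alkyne: its methylene carbon carries a 2-pyridyl ring in the 2-pyridyl member and a trifluoromethyl group in the trifluoromethyl member. The 2-pyridyl ring is attached through the ring carbon next to the ring nitrogen. Both reactions start from the same azide, vinyl azide, a chain of three nitrogens with the vinyl group on N5, the formal positive charge on the central N4 and the formal negative charge on the terminal N1. The alkyne of each member is terminal: C2 bears a hydrogen and C6 bears the methylene carbon. In both members two bonds form, N5-C6 and N1-C2, and no bond breaks as drawn. The changed group stands on no reacting atom: the methylene carbon lies between it and C6. Each product is a triazole, a five-membered ring running N5, N4, N1, C2, C6, with the vinyl group on N5, the hydrogen on C2 and the methylene carbon with the changed group on C6.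

At 1.0 kcal/mol or less a gap counts as too close to call; for either member a barrier is the height above the separated molecules; the numbers compared are barriers at B3LYP-D3(BJ)/def2-SVP in the gas phase; both kinds of energy rest on the geometries computed at B3LYP-D3(BJ)/def2-SVP, and the harmonic frequencies are computed there too; a free energy here means 298.15 K and an ideal gas at 1 atm for every molecule; from two separated molecules a barrier in free energy also counts the free motion that is lost when the two move as one at the saddle point, which the electronic energy leaves out.

In electronic energy the barrier is 11.9 kcal/mol for the 2-pyridyl member and 13.9 kcal/mol for the trifluoromethyl member: the 2-pyridyl member has the lower barrier, by 2.0 kcal/mol.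

For the 2-pyridyl member the barrier in free energy is 24.7 kcal/mol, for the trifluoromethyl member it is 25.7 kcal/mol: 1.0 kcal/mol apart, and so too close to call.

The change from electronic energy to free energy moves the 2-pyridyl member's barrier by +12.8 kcal/mol and the trifluoromethyl member's by +11.8 kcal/mol: the gap (the trifluoromethyl member's barrier less the 2-pyridyl member's) goes from +2.0 kcal/mol to +1.0 kcal/mol and so moves by 1.0 kcal/mol.

Taking the counted pairs of the class together, 697 pairs of 504 reactions, a gap moves by 0.5 kcal/mol in the median where a barrier moves by 12.4 kcal/mol (sizes alone), and by 1.0 kcal/mol or less in eight pairs of ten; of the 370 pairs with a called gap in electronic energy the order is the same in free energy for 283, the other way round for 3 and too close to call for 84; this pair is among those counted.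

Should a further pair of this class come up, the estimate of the gap in free energy is the gap in electronic energy, to within 1.0 kcal/mol in eight cases of ten; a barrier by itself moves by 12.4 kcal/mol in the median, at least twice as far as a gap (0.5 kcal/mol); what is counted is what the change of the kind of energy does to a pair's gap, not the error of the harmonic treatment.

For this pair the gap's move is 1.0 kcal/mol: within the 1.0 kcal/mol that covers eight cases of ten; the 2-pyridyl member has the lower barrier in electronic energy; in free energy the two are too close to call.

How often such an estimate holds was counted on some computed cases of the class; for further cases it may hold less often.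

The electronic barriers are better taken from ωB97M-V/def2-TZVP, which on the same geometries gives 19.1 kcal/mol for the 2-pyridyl member and 20.2 kcal/mol for the trifluoromethyl member.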